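`O[CH:5]([NH2:3])[CH2:6][CH:2]=[CH2:9]`

A ring of six reacting atoms at the saddle point, running C9, H3, N3, C5, C6, C2 and back to C9, holds every bond that changes in this step: `O[CH:5]([NH2:3])[CH2:6][CH:2]=[CH2:9]>>[H]/[N:3]=[CH:5]\O.[CH3:9][CH:2]=[CH2:6]`. The steps of one class all share one pattern of changing bonds between the same elements; in this step a carbon-hydrogen bond forms, a carbon-carbon bond breaks, a hydrogen-nitrogen bond breaks, a carbon-carbon single bond becomes a double bond, a carbon-nitrogen single bond becomes a double bond and a carbon-carbon double bond becomes a single bond; the members are steps that start from one molecule, taken from two public data sets and computed anew. The sorting looks at the changing bonds and at which of them share an atom, at nothing beyond in the molecule; the members hold up to 10 non-hydrogen atoms. The reactant is one open chain of four carbons. C5 stands at one end and bears a hydroxyl group, an amino group through N3, and one hydrogen. C6 is a methylene carbon that joins C5 to C2, and C2 and C9 share the terminal double bond of the chain, with C9 as the methylene end. H3 is one of the two hydrogens on N3. The N3-H3 bond breaks and the C9-H3 bond forms. The C5-C6 bond breaks, which parts the chain into a one-carbon fragment and a three-carbon fragment. C5-N3 rises to a double bond, C2-C6 rises to a double bond, and C9-C2 drops to a single bond. Two molecules result. One is propene, in which C6 is the new methylene end and C9 is a methyl carbon bearing the former H3. The other is a one-carbon imine: C5 bears the hydroxyl group, one hydrogen and the new double bond to N3, and N3 bears one hydrogen. B3LYP-D3(BJ)/def2-SVP, gas phase, for energies, geometries and harmonic frequencies alike; in this class one molecule passes through the saddle point, and both barriers count from the minimum at the reactant end of the path. The energy that vibrations keep at absolute zero, the zero-point energy, differs between starting point and saddle point: that difference is added to the electronic barrier. The electronic barrier of this step, 45.6 kcal/mol, becomes 40.9 kcal/mol with zero-point energy: the correction amounts to -4.7 kcal/mol. Counted over 44 of the class's steps, the correction has a median of -4.6 kcal/mol; the middle four fifths reach from -5.4 kcal/mol to -3.5 kcal/mol; the step told here lies inside that range. An estimate for a further step of the class: its electronic barrier with 4.6 kcal/mol taken off, give or take 1.1 kcal/mol; at least four counted steps in five bear that out. Here: 45.6 kcal/mol less 4.6 kcal/mol leaves 41.0 kcal/mol, against 40.9 kcal/mol computed: 0.1 kcal/mol apart, inside the margin. On the same geometries the more reliable ωB97M-V/def2-TZVP gives this step an electronic barrier of 54.9 kcal/mol.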